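Which bonds have to be made and broken in `C[N:6](C)[C:9][CH2:5]C(F)(F)F>>C[N:6](C)/[CH:9]=[CH:5]\C(F)(F)F`? The bond to be made joins H5 to C9, and the bond to be broken joins H5 to C5. As drawn, from left to right, this step is a 1,2-shift of hydrogen in a singlet carbene.

What is the starting molecule? The reactant `C[N:6](C)[C:9][CH2:5]C(F)(F)F` is a carbene, and its carbene carbon is C9. As drawn, C9 has two neighbours, N6 and C5, and carries no hydrogen. N6 carries two methyl groups, so a dimethylamino group sits directly on the carbene carbon.

What stands on the carbon next door? C5 is a methylene carbon. It is bonded to C9, to H5, to a second hydrogen and to the carbon of a trifluoromethyl group. That group therefore sits on the carbon that gives up H5, one bond away from C9. Its three fluorine atoms stay on their carbon, and none of its bonds changes as drawn.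

What does the product look like? The product `C[N:6](C)/[CH:9]=[CH:5]\C(F)(F)F` is an alkene with the dimethylamino group at one end of the double bond and the trifluoromethyl group at the other. C9 now has three neighbours: N6, C5 and the former H5. C5 also has three: C9, its remaining hydrogen and the carbon of the trifluoromethyl group. The C5-C9 bond rises to a double bond.

Which atom changes its partner? H5 alone does so, passing from C5 to the neighbouring C9. The heavy atoms keep their order along the chain: the dimethylamino nitrogen N6, then C9, then C5, then the trifluoromethyl carbon. The N6-C9 bond is drawn as a single bond on both sides of the reaction, and the two methyl groups on N6 stay where they are.

How far have H5-C9 and H5-C5 come at the saddle point, and where does this step stand among the steps of its class?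

How far a bond has come means the share that it has made of its change in Wiberg bond order between the path's two ends; energies are electronic, at B3LYP-D3(BJ)/def2-SVP, in the gas phase, counted from the minimum at the reactant end of the path. The barrier comes to 28.6 kcal/mol, the reaction energy to -37.9 kcal/mol. The saddle point in numbers: H5-C9 1.31 Å (bond order 0.44) and H5-C5 1.32 Å (bond order 0.46).

At the saddle point the two forming and breaking bonds have come 48% of their way on the mean; its class, 74 steps computed alike, has a median of 48%, with eight of ten from 38% to 52%: this step lies inside that span. Cut in two at their median reaction energy, -53.6 kcal/mol, these steps part so: the more downhill half has its saddle points at a median of 44%, the other half at 51%: in this class the bonds have come less far at the saddle points of the more downhill steps; this step is of the less downhill half. Beside two other classes computed alike, from the most downhill on, each with its median reaction energy and the median of how far the bonds have come at its saddle points: this step's class, 74 steps: -53.6 kcal/mol, 48%; a [2+2] cycloaddition of two ketenes to a cyclobutane-1,3-dione, 68 steps: -27.8 kcal/mol, 39%; a loss of dihydrogen from a five-membered ring (a 1,4-elimination across the ring), 159 steps: +9.0 kcal/mol, 47%. On a next step of this step's class allow for 10 points to either side of the class's median: eight of ten or more of its steps lie within that; less far the more downhill that next step is.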